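Which groups sit on the reacting atoms, and what do the two sides look like? The step is drawn as `C/[N:3]=[C:7](\C)[O:1][c:6]1ccccc1-c1ccoc1>>C[N:3]([C:7](C)=[O:1])[c:6]1ccccc1-c1ccoc1`. As drawn, from left to right, this step is a Chapman rearrangement.

What is the molecule on the left? It is an aryl imidate. N3 carries a methyl group and a double bond to C7. C7 carries a methyl group of its own and a single bond to O1, and O1 is bonded to C6, a carbon of a benzene ring. Between C6 and N3 lie O1 and C7.

What stands next to C6? The neighbouring ring carbon bears a furan ring, attached through a furan carbon one atom removed from the furan oxygen.

What is the molecule on the right? It is an amide. C7 is now a carbonyl carbon that bears its methyl group, with O1 as the carbonyl oxygen. N3 is the amide nitrogen and carries the aryl ring through C6.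

Which bonds are new and which are gone? C6-N3 is the new bond, and C6-O1 is lost: C6 passes from O1 to N3. O1-C7 rises to a double bond, and C7-N3 drops to a single bond.

Which neighbours do the two heteroatoms have on each side? O1 has C6 and C7 on the left and C7 alone on the right. N3 has C7 and its methyl carbon on the left, and C7, its methyl carbon and C6 on the right.

Each reaction energy is taken between the reactant and the product, each at its lowest located minimum; one set of geometries, optimised at B3LYP-D3(BJ)/def2-SVP, serves both levels; all energies are electronic energies in the gas phase. For this step the calculation gives a reaction energy of -18.7 kcal/mol at B3LYP/def2-SVP and of -21.8 kcal/mol at B3LYP-D3(BJ)/def2-SVP: the reaction energy shifts by -3.1 kcal/mol. Within the class, over 151 counted steps, the shift has a median of -2.4 kcal/mol, eight of ten from -3.4 kcal/mol to -1.7 kcal/mol; among those counted, this step lies inside that span. For a further step of this class, take 2.4 kcal/mol off its reaction energy at B3LYP/def2-SVP to estimate the one at B3LYP-D3(BJ)/def2-SVP, usually to within 1.0 kcal/mol (how far the span above reaches from its median); such a margin covers the move from one level to the other and says nothing of the error left at the second. Worked on this step, -18.7 kcal/mol less 2.4 kcal/mol makes -21.1 kcal/mol; at B3LYP-D3(BJ)/def2-SVP the calculation gives -21.8 kcal/mol; 0.7 kcal/mol apart, inside the margin.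

How often such an estimate holds was counted on some computed cases of the class; for further cases it may hold less often.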